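Let us put on the board what the forecaster could see, and what stayed hidden. Visible were the two reactants, `C=[N:2][CH:1]=C` and `N[C:7](N)=[CH2:6]`, the product `C=[N:2][C:7](N)(N)[CH2:6][CH:1]=C`, and the bonds that change. Hidden was every number of the calculation.

We read the drawing ourselves. In the reactants N2 is bonded to C1, and C1 is part of a vinyl group. N2 also carries an imine carbon. C7 bears two amino groups and is doubly bonded to C6, a methylene end. In the product C6-C1 is a new bond. C7-N2 is a new bond as well. C1-N2 breaks. C7-C6 drops to a single bond. The reacting atoms C1, N2, C7 and C6 make a ring of four atoms at the saddle point. The imine and the vinyl group are drawn alike on both sides.

Now the forecaster's reasoning. The forecaster reasoned that a four-centre exchange would be orbitally disfavoured, so that it would have to lean on charge separation. It reasoned that the two amino groups would make C6 nucleophilic and would let C7 take up positive charge. The forecaster pictured N2 taking up negative charge once C1-N2 loosened. From this it expected the carbon-carbon contact C6-C1 to be the tighter of the two new bonds, and it expected C7-N2 to be much the longer contact. On the height, the forecaster argued that the charge support would bring the barrier down, while the four-membered array and the lost conjugation of the azadiene would keep it high. The forecaster thought the step would release energy, so the transition state was guessed to be central.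

Then we turn to the calculation, geometry ahead of energies. The saddle point shows 1.97 Å for C6-C1 and 1.62 Å for C7-N2 and 1.49 Å for C1-N2 at the transition state. For the two bonds at N2, C1-N2 at the transition state, 1.49 Å, is shorter than C7-N2, 1.62 Å.

How far has each bond changed there? A word on the measure: the bond orders are of Wiberg's kind, in the IAO basis and the charges are IAO charges, at B3LYP-D3(BJ)/def2-SVP on the data set's geometries. On the two new bonds, the bond order of C7-N2 at the transition state, 0.72, is larger than that of C6-C1, 0.49. On shares of change: C7-N2 has made 74% of its change in bond order at the transition state, and C6-C1 has made 47% of its change in bond order. For the breaking bond, C1-N2 has made 19% of its change in bond order. The calculation also gives a bond order of 1.05 for C7-C6. As an overall figure, the three forming and breaking bonds have made 47% of their change in bond order on average, and the calculation gives a synchronicity of 0.70 at the transition state.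

Where does the charge sit in the ring? The calculation gives 0.33 e on C7 at the transition state and -0.39 e on C6. On the other partner it gives -0.02 e on C1 and -0.07 e on N2.

Now we need energies, and a convention for them: what follows is electronic energy at B3LYP-D3/TZVP in the gas phase wherever nothing else is named, with each barrier counted from the separate reactants, each as the data set optimised it on its own. Bond orders and charges are ours, at B3LYP-D3(BJ)/def2-SVP on the geometries of the RGD1 data set; the energies are that set's own, at B3LYP-D3/TZVP; the set assigned the saddle point to this reaction with a trained classifier, and it reports no path followed from it at a DFT level. The calculation gives a barrier in electronic energy at B3LYP-D3/TZVP in the gas phase (above the separate reactants, each as the data set optimised it on its own) that comes to 56.6 kcal/mol. Between the two sides it gives a reaction energy of -11.3 kcal/mol in electronic energy at B3LYP-D3/TZVP in the gas phase (between the molecules of the two sides, each as the data set optimised it on its own). For the way back it gives a reverse barrier in electronic energy at B3LYP-D3/TZVP in the gas phase (above the product as the data set optimised it on its own) that comes to 67.8 kcal/mol.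

That leaves the verdicts, item by item. On the carbon-carbon contact: the blind forecast of 2.05 Å for C6-C1 at the transition state was 0.08 Å too long, which counts as a hit. On the carbon-nitrogen contact: the forecast of 2.45 Å for C7-N2 was 0.83 Å too long. On the place of the saddle point: the blind forecast that the transition state would be central holds: this is a central transition state. On the height: the blind forecast of 40.0 kcal/mol for the barrier in electronic energy at B3LYP-D3/TZVP in the gas phase (above the separate reactants, each as the data set optimised it on its own) was 16.6 kcal/mol too low.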